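A: Two structures, one change. The hydrogen member, `C[C:2](C)=[CH:6][CH:4]=O`, has a hydrogen on C6, and the amino member, `CC(C)=C(N)C=O`, has an amino group on that atom. Everything else is shared.

B: Where does C6 stand relative to the reacting atoms?

A: Right beside them. In both members C4-H4 breaks and C2-H4 forms, and C6 is bonded to both C2 and C4. The group therefore sits next to each atom that exchanges H4. As drawn, the bond from C6 to C2 drops to a single bond and the bond from C6 to C4 rises to a double bond, all in the same step. The reacting atoms form a ring of four atoms at the transition state.

B: That leaves three questions. What does the amino group do to the barrier? What happens to each bond to H4 at the transition state? And where does each step end?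

A: Take the barrier to begin with. Here, unless something else is named, an energy here is an electronic energy at ωB97M-V/def2-TZVP on geometries from B3LYP-D3(BJ)/def2-SVP in the gas phase, and a barrier is counted from the minimum at the reactant end of the path. For this pair, going from the hydrogen member to the amino member lowers the barrier in electronic energy above the minimum at the reactant end of the path at ωB97M-V/def2-TZVP//B3LYP-D3(BJ)/def2-SVP in the gas phase by 2.1 kcal/mol, from 71.9 kcal/mol to 69.8 kcal/mol.

B: Now the transition states. The new bond at C2 comes to mind with the change on its neighbour. How long is C2-H4?

A: In the optimised structures, C2-H4 at the transition state of the hydrogen member, 1.62 Å, is longer than that bond at the transition state of the amino member, 1.52 Å.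

B: And the bond on the other side of C6?

A: For that one, C4-H4 at the transition state of the amino member, 1.41 Å, is longer than that bond at the transition state of the hydrogen member, 1.35 Å.

B: How far has each bond come?

A: Let me fix the measure: by bond order is meant the Wiberg bond order in the IAO basis, at B3LYP-D3(BJ)/def2-SVP. On the forming bond, the share of its change in bond order that C2-H4 has made at the transition state of the amino member, 43%, is larger than that at the transition state of the hydrogen member, 35%. On the breaking bond, the share of its change in bond order that C4-H4 has made at the transition state of the hydrogen member, 43%, is smaller than that at the transition state of the amino member, 50%.

B: Within each member, how do the two distances stand?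

A: C4-H4 at the transition state of the hydrogen member, 1.35 Å, is shorter than C2-H4, 1.62 Å, and C4-H4 at the transition state of the amino member, 1.41 Å, is shorter than C2-H4, 1.52 Å.

B: Where does each saddle point lie along its path?

A: The calculation places them clearly: the transition state of the hydrogen member is early, and the transition state of the amino member is central.

B: Where does each step end, at `CC(C)C=C=O` and at `CC(C)C(N)=C=O`?

A: Between those end points, the reaction energy in electronic energy between the minima at the two ends of the path at ωB97M-V/def2-TZVP//B3LYP-D3(BJ)/def2-SVP in the gas phase for the hydrogen member, 2.6 kcal/mol, is lower than that for the amino member, 12.4 kcal/mol.

B: What do the barriers come to at the level of the geometries?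

A: The hydrogen member has a barrier for the hydrogen member of 69.7 kcal/mol in electronic energy above the minimum at the reactant end of the path at B3LYP-D3(BJ)/def2-SVP in the gas phase. The amino member has a barrier for the amino member of 67.2 kcal/mol in electronic energy above the minimum at the reactant end of the path at B3LYP-D3(BJ)/def2-SVP in the gas phase.

B: How does the barrier go with the C2-H4 distance at the transition state?

A: In this pair the lower barrier in electronic energy above the minimum at the reactant end of the path at ωB97M-V/def2-TZVP//B3LYP-D3(BJ)/def2-SVP in the gas phase goes with the shorter C2-H4 distance at the transition state.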